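On seeing `[H]/N=[CH:3]\[CH2:1][C@@H:4](N)[C:9](C)=O>>[H]/N=[CH:3]\[C@@H:4](N)[CH2:1][C:9](C)=O`, the forecaster thought of two carbon groups trading places across the C1-C4 bond. In the reactant the imine carbon C3 sits on the methylene carbon C1, and the acetyl carbon C9 sits on C4, which also bears the amino group. In the product C3 sits on C4 and C9 sits on C1. The C1-C4 bond stays in place, C4-C3 and C1-C9 form, and C4-C9 and C1-C3 break. The amino group stays on C4, the imine stays an imine and the ketone stays a ketone, so the whole job here is a swap of two carbon groups.

The forecaster pictured both migrating carbons bridging C1 and C4 at once, in a tight four-centre arrangement. It reasoned that this arrangement would get very little help from the orbitals. The forecaster thought the pi systems of the imine and acetyl carbons might offer some relief, and it thought the amino group on C4 could donate into that centre. Even so, it expected a neutral step with no catalyst to cost more than ordinary pericyclic processes. The forecaster reasoned that reactant and product were near mirror images in bonding terms, so the transition state should sit near the middle of the path. It pictured each migrating carbon roughly equidistant from C1 and C4, with both partial bonds stretched. The forecaster expected C1-C9 to be slightly longer than C4-C9, since the amino group on C4 should help that carbon hold on to the acetyl group.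

Now the calculation, bond by bond. The calculated saddle point carries a single imaginary frequency of 897i cm-1. I start with the acetyl carbon C9 and the bond it is making. The saddle point has C1-C9 at 1.58 Å at the transition state, and the finished bond is C1-C9 at 1.52 Å at the product end of the path. The blind forecast of 2.15 Å for C1-C9 at the transition state is 0.57 Å longer than the calculated value. The bond that C9 leaves begins as C4-C9 at 1.53 Å at the reactant end of the path and stands as C4-C9 at 1.71 Å at the transition state. The forecast of 2.10 Å for C4-C9 is 0.39 Å longer than the calculated value. The guess that C1-C9 would be slightly longer than C4-C9 does not hold: C1-C9 is the shorter of the two at the transition state. For the imine carbon C3 the corresponding pair is C1-C3 at 1.72 Å and C4-C3 at 1.77 Å.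

Next comes the motion across the saddle. Of the stretching of the four forming and breaking bonds in the imaginary mode, C4-C3 makes up 38%, and of the stretching of the four forming and breaking bonds in the imaginary mode, C4-C9 makes up 30%. Of the stretching of the four forming and breaking bonds in the imaginary mode, C1-C3 makes up 20%, and of the stretching of the four forming and breaking bonds in the imaginary mode, C1-C9 makes up 12%.

Bond orders and charges give a second view of the same structure, and by bond order is meant the Wiberg bond order in the IAO basis, by charge the IAO charge, at B3LYP-D3(BJ)/def2-SVP. The acetyl carbon goes from 0.39 e on C9 at the reactant end of the path to 0.33 e on C9 at the transition state, and the methylene carbon goes from -0.29 e on C1 at the reactant end of the path to -0.25 e on C1 at the transition state.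

How far has each bond come? C1-C9 has made 80% of its change in bond order, and C4-C3 has made 54% of its change in bond order. C4-C9 has made 38% of its change in bond order, and C1-C3 has made 39% of its change in bond order. On average the four forming and breaking bonds stand at 53% of their change in bond order. The blind forecast that the transition state would be central holds: the transition state is central. The path has a single stage. As for the sequence, along the path C1-C9 changes before C4-C3, and along the path C1-C3 and C4-C9 change together.

That leaves the cost of the swap. Barriers are counted from the minimum at the reactant end of the path; unless something else is named they are given in electronic energy, in the gas phase, at ωB97M-V/def2-TZVP//B3LYP-D3(BJ)/def2-SVP. The overall change comes out as a reaction energy of -2.6 kcal/mol in electronic energy between the minima at the two ends of the path at ωB97M-V/def2-TZVP//B3LYP-D3(BJ)/def2-SVP in the gas phase. In the calculation, with the saddle point and the minima on both sides kept as optimised at B3LYP-D3(BJ)/def2-SVP, the barrier in electronic energy above the minimum at the reactant end of the path in the gas phase comes to 94.8 kcal/mol at B3LYP-D3(BJ)/def2-SVP, 95.4 kcal/mol at M06-2X/def2-TZVP and 98.6 kcal/mol at ωB97M-V/def2-TZVP. The blind forecast of 60.0 kcal/mol for the barrier in electronic energy above the minimum at the reactant end of the path at ωB97M-V/def2-TZVP//B3LYP-D3(BJ)/def2-SVP in the gas phase lies 38.6 kcal/mol under the calculated value.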